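What has to change before `C=CCOC(C)C(N)=O` can fall apart? Reading the labelled reaction `C=C[CH2:2][O:3][CH:4](C)[C:1](N)=O>>C=C/[CH:2]=[O+:3]\[CH-:4]C.N[CH:1]=O`, C1-H2 forms, while C4-C1 breaks and C2-H2 breaks. H2 starts on C2, the carbon between the vinyl group and O3. C1 is the amide carbon, attached to C4 on the other side of O3. The hydrogen therefore passes from C2 to C1, and the amide carbon leaves with it as `NC=O`. What remains is `C=C/[CH:2]=[O+:3]\[CH-:4]C`, drawn with a positive formal charge on O3 and a negative one on C4.

A sceptic asks at once under which convention any energy of this step is quoted. The answer comes before any number: unless something else is named, an energy here is an electronic energy at B3LYP-D3(BJ)/def2-SVP in the gas phase, and a barrier is counted from the minimum at the reactant end of the path. The saddle point and the minima on both sides of it were optimised at B3LYP-D3(BJ)/def2-SVP, and every other level named below is a single point on those structures.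

How far does the barrier of this step depend on the level that evaluates it? What does the dispersion term do to it, and what does each of the two other levels do?

Take the dispersion term to begin with: at B3LYP-D3(BJ)/def2-SVP, in electronic energy, the D3(BJ) dispersion term moves the barrier, counted from the minimum at the reactant end of the path, by 1.0 kcal/mol, which counts as about the same.

Next in line is a different level with a different basis set: in electronic energy in the gas phase, the change from B3LYP-D3(BJ)/def2-SVP to M06-2X/def2-TZVP//B3LYP-D3(BJ)/def2-SVP raises the barrier, counted from the minimum at the reactant end of the path, by 9.4 kcal/mol.

For the remaining level the calculation says that in electronic energy in the gas phase, the change from B3LYP-D3(BJ)/def2-SVP to ωB97M-V/def2-TZVP//B3LYP-D3(BJ)/def2-SVP raises the barrier, counted from the minimum at the reactant end of the path, by 11.0 kcal/mol.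

With the shifts stated, what are the heights themselves? Taken level by level for this one saddle point, the barrier in electronic energy above the minimum at the reactant end of the path in the gas phase, always with the saddle point and the minima on both sides as optimised at B3LYP-D3(BJ)/def2-SVP, comes to 71.7 kcal/mol at B3LYP-D3(BJ)/def2-SVP, 72.7 kcal/mol at B3LYP/def2-SVP, 81.1 kcal/mol at M06-2X/def2-TZVP and 82.7 kcal/mol at ωB97M-V/def2-TZVP.

And where do the products lie relative to the starting ether? At the geometry's own level the computed result is a 58.4 kcal/mol reaction energy in electronic energy between the minima at the two ends of the path at B3LYP-D3(BJ)/def2-SVP in the gas phase.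

Leaving out the dispersion term yields a 57.5 kcal/mol reaction energy in electronic energy between the minima at the two ends of the path at B3LYP/def2-SVP//B3LYP-D3(BJ)/def2-SVP in the gas phase.

The third level in the series returns a 68.5 kcal/mol reaction energy in electronic energy between the minima at the two ends of the path at M06-2X/def2-TZVP//B3LYP-D3(BJ)/def2-SVP in the gas phase.

The fourth level assigns the step a 72.3 kcal/mol reaction energy in electronic energy between the minima at the two ends of the path at ωB97M-V/def2-TZVP//B3LYP-D3(BJ)/def2-SVP in the gas phase.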